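Notes to self on this one. What the forecaster had: the structures, the bonds that change, the level, the medium and the question asked. What it lacked: every number of the calculation.

The step as drawn: `C(C[N:7]1CCCCCC1)N(C)S(=O)(=O)c1ccc(cc1)Br.[CH2:3](C(=O)NC)[Cl:5]>>O=S(c1ccc(Br)cc1)(N(CC[N+:7]1([CH2:3]C(=O)NC)CCCCCC1)C)=O.[Cl-:5]`. The step is a displacement of halide from an alkyl halide by a tertiary amine.

Reading the drawing: the substrate has a saturated ring of seven atoms, one of them nitrogen. A two-carbon chain joins that ring nitrogen, N7, to a sulfonamide nitrogen, which bears a methyl group and a bromophenyl sulfonyl group. The chloroacetamide is a small methyl amide whose methylene carbon C3 carries Cl5. N7-C3 forms and C3-Cl5 breaks. Both reactants are neutral, and the products are a cation with N7 formally positive and a chloride anion.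

Now the forecaster's line of thought. The forecaster reasoned that two neutral partners giving a pair of opposite charges would get no help from outside the molecules. It thought the amide carbonyl next to C3 would activate that carbon and help carry the charge. It argued that the amide hydrogen could lean toward the departing chloride. It thought the sulfonyl arm might bring polar groups near the charged region. It also judged that the ring amine would be a strong donor. The forecaster concluded that the barrier should lie below that of an unactivated alkyl chloride. For the geometry, it expected C3-Cl5 to be well stretched beyond its normal length. The forecaster reasoned that the three substituents on N7 would keep N7-C3 longer than the final bond.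

Now the calculation. One convention for everything below: numbers mean gas-phase electronic energy, counted from the complex of both partners, unless said otherwise. OrbMol v2 (a neural network potential) provided structures and energies.

The step has a barrier of 28.0 kcal/mol. The blind guess of 22.0 kcal/mol for the barrier was 6.0 kcal/mol too low. The path began from one starting conformer.

On to the geometry of the saddle point. N7, C3 and Cl5 make an angle N7-C3-Cl5 of 170° at the saddle. GFN2-xTB provided both the charges and the Wiberg bond orders. The same picture carries an N7-C3 bond order of 0.36 at the saddle point and a C3-Cl5 bond order of 0.49. As for the charge, the substrate has given up charge at the transition state, and the chloroacetamide has taken up charge at the saddle point.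

Now the breaking bond. The reactants have C3-Cl5 at 1.79 Å at the path's start, and the saddle point has C3-Cl5 at 2.32 Å at the saddle. The guess of 2.40 Å for C3-Cl5 turned out 0.08 Å too long.

Then the new bond. The product has N7-C3 at 1.51 Å at the product end of the path, and the saddle point has an N7-C3 distance of 2.04 Å at the saddle point. The guess of 2.00 Å for N7-C3 turned out 0.04 Å too short. The potential aims to copy ωB97M-V in def2-TZVPD.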